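`COC[C:1](/[CH:4]=[N:9]/C)=[CH:7]/[O:6][SiH:3](C)C>>COC/[C:1](=[CH:4]/[N:9](C)[SiH:3](C)C)[CH:7]=[O:6]`

`C/[N:9]=[CH:4]/[C:1](C)=[CH:7]\[O:6][SiH:3](C)C>>C[N:9](/[CH:4]=[C:1](/C)[CH:7]=[O:6])[SiH:3](C)C`

Each of the two reactions drawn here, read from left to right, is a 1,5-shift of a silyl group from oxygen to nitrogen.

Notes to self. What stays the same in the methoxymethyl member and the methyl member is the open chain O6, C7, C1, C4, N9 and both of its ends. In each reactant, N9 carries a methyl group and is double-bonded to C4, C4 is joined to C1, C1 is double-bonded to C7, and C7 is joined through O6 to Si3. Si3 carries one hydrogen and two methyl groups. One end of the chain is an imine, the other a silyl enol ether. In both reactions N9-Si3 forms and O6-Si3 breaks. In the same step, C4-C1 rises to a double bond, C7-O6 rises to a double bond, N9-C4 drops to a single bond and C1-C7 drops to a single bond. The one group that is changed sits on C1: methoxymethyl in one member, methyl in the other. C1 is the middle atom of the chain, two bonds from N9 and from O6, and belongs to C4-C1 and C1-C7. Each product is an aldehyde at C7, with C1 double-bonded to C4 and N9 carrying the methyl and silyl groups.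

The energies in both media rest on the geometries optimised in the gas phase; a barrier means, for both members, the height above the reactant at its lowest located minimum; the barriers are given in electronic energy, all of them at B3LYP-D3(BJ)/def2-SVP; gaps of 1.0 kcal/mol or less are left uncalled.

In the gas phase one finds a barrier of 3.5 kcal/mol for the methoxymethyl member and of 4.8 kcal/mol for the methyl member: the methoxymethyl member has the lower barrier, by 1.3 kcal/mol.

For the methoxymethyl member the barrier in a conductor-like polarizable continuum model of toluene is 2.7 kcal/mol, for the methyl member it is 5.2 kcal/mol, a gap of 2.5 kcal/mol with the methoxymethyl member as the lower.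

From the gas phase to the conductor-like model of toluene the methoxymethyl member's barrier moves by -0.8 kcal/mol and the methyl member's by +0.4 kcal/mol; taken as the methyl member's barrier less the methoxymethyl member's, the gap is +1.3 kcal/mol in the gas phase and +2.5 kcal/mol in the conductor-like model of toluene, a move of 1.2 kcal/mol.

For the 64 pairs counted in this class, which 57 reactions make up, the median size of a barrier's move is 0.6 kcal/mol, that of a gap's move 0.8 kcal/mol; 1.3 kcal/mol or less is the move of eight gaps in ten; where the gap is called in the gas phase, in 38 pairs, the order holds in the conductor-like model of toluene in 32, turns in none and is too close to call in 6; this pair is one of those counted.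

As for a further pair of this class, what the gap is in the gas phase serves as the estimate in the conductor-like model of toluene, and eight of ten stay within 1.3 kcal/mol of that; a barrier by itself moves by 0.6 kcal/mol in the median, no further than a gap (0.8 kcal/mol); what is counted is what the change of medium does to a pair's gap, not the error of the continuum model.

This pair's gap moves by 1.2 kcal/mol, within the allowance of 1.3 kcal/mol; and the order stands: the lower barrier is the methoxymethyl member's in the gas phase and in the conductor-like model of toluene.

How often such an estimate holds was counted on some computed cases of the class; for further cases it may hold less often.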